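The forecaster in this case could see the drawn structures and the list of bonds that change; any computed energy or distance lay outside its view. The reaction as drawn is `c12[C@]3([C@@H](c4cc(ccc4)Cl)[C@H](C(=O)N(C)C)[N:7](CCC[CH2:9][Br:2])[C@@H]3CC(C)(C)C)C(=O)Nc2cc(cc1)Cl>>N(C)(C)C([C@@H]1[N+:7]2(CCC[CH2:9]2)[C@@H]([C@@]2([C@H]1c1cc(Cl)ccc1)C(=O)Nc1cc(Cl)ccc21)CC(C)(C)C)=O.[Br-:2]`. This is a cyclisation in which an amine displaces bromide from its own chain. The reactant is neutral, and its five-membered ring bears a dimethylamide group, a chlorophenyl group, a neopentyl group and a spiro-fused oxindole. On the ring nitrogen N7 stands a four-carbon chain whose terminal carbon C9 carries Br2. Two bonds change: N7-C9 forms and C9-Br2 breaks. The products are a cation, with a formal positive charge on N7, and a bromide ion.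

The forecaster reasoned that charge separation would dominate the energy, since a neutral molecule gives a cation and an anion here. It pictured a late, strongly polarised transition state. The forecaster thought that the short tether would keep the nitrogen, C9 and the bromine from lying collinear, which should cost some energy. Quaternising a nitrogen flanked by two substituted ring carbons was thought to add to that cost. It reasoned that attraction between the departing bromide and the developing ammonium centre should offset part of the cost, and that a tertiary amine in a large molecule able to polarise around the charge should lower it further. At the transition state the carbon-bromine bond should be well stretched and the forming bond to nitrogen fairly short, both as marks of that late character. From these arguments the forecaster inferred one figure for the barrier and one for each changing bond.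

Geometries and energies come from OrbMol v2 (a neural network potential). The measure is gas-phase electronic energy, from the starting minimum, except where stated. The calculation arrives at a 30.7 kcal/mol barrier. The blind forecast of 26.0 kcal/mol for the barrier lies 4.7 kcal/mol under the calculated value. For the step as a whole, the same setting yields a 9.9 kcal/mol reaction energy, from start to end of the path, the products staying together as an ion pair. The barrier belongs to one starting conformer.

Now the geometry, with the breaking bond taken up here. The optimised structures have a C9-Br2 length of 1.95 Å at the reactant end of the path and a C9-Br2 distance of 2.54 Å in the transition state. The forecast of 2.55 Å for C9-Br2 is 0.01 Å longer than the calculated value. Wiberg bond orders were taken from GFN2-xTB. The saddle point carries C9-Br2 with a bond order of 0.53 at the transition state and N7-C9 with a bond order of 0.34. For the forming bond, the computed structures have N7-C9 of length 1.53 Å in the path's last minimum and an N7-C9 distance of 2.04 Å at the saddle point. The forecast of 2.03 Å for N7-C9 is 0.01 Å shorter than the calculated value. The potential was fitted to ωB97M-V/def2-TZVPD. The uphill reaction energy belongs to the gas phase. A polar solvent stabilises the ammonium and bromide ions, and there such a ring closure runs downhill.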